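How does the step `N#Cc1ccc([C@@:5]2(C(F)(F)F)[CH2:6][C:4](=O)[O:1]2)cc1>>N#Cc1ccc([C:5](C(F)(F)F)=[CH2:6])cc1.O=[C:4]=[O:1]` run from the reactant end of its path to the product end, and how high is its barrier?

Read the drawing first. C5 carries the trifluoromethyl group and a benzene ring with a cyano group in the para position. C5 is also bonded to O1 and to C6. C6 is a methylene group that links C5 to the carbonyl carbon C4. C4 bears the carbonyl oxygen and is bonded to O1. The lactone ring has four members. As drawn, from left to right, this step is a loss of carbon dioxide from a beta-lactone ([2+2] cycloreversion to an alkene). Two bonds break, C6-C4 and C5-O1. C6-C5 rises to a double bond, and O1-C4 rises to a double bond.

The forecaster reasoned that two sigma bonds would have to break against only partial compensation from the new pi bonds. One would expect C5-O1 to stretch first, because it should be the weaker and more polar of the two. Stretching it should place positive charge on C5, which the aryl ring could delocalize, while the carboxylate end would carry the negative charge. The forecaster thought that the trifluoromethyl and cyano groups would blunt that stabilization but would not reverse the preference. C6-C4 should then break largely beyond the saddle point, with a flattened zwitterion-like region on the descent. The forecaster concluded that the path would run in two stages through its single transition state. The saddle should sit roughly midway in the geometric progress.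

Energies are given in electronic energy at B3LYP-D3(BJ)/def2-SVP in the gas phase, unless something else is named, and a barrier is counted from the minimum at the reactant end of the path. Charges are IAO charges and bond orders are Wiberg bond orders in the IAO basis. Start with C6-C4 and C5-O1: at 3% of the stretch of the path in which the bonds change the electronic energy at B3LYP-D3(BJ)/def2-SVP in the gas phase is 12.1 kcal/mol above the minimum at the reactant end of the path, with C6-C4 at 1.51 Å (bond order 0.94), C5-O1 at 1.64 Å (0.80).

Where does the transition state lie? The transition state comes at 59% of the stretch of the path in which the bonds change. Concerning its position, the blind forecast that the transition state would be central holds: judged by how far the bond changes have come, the transition state is central. The climb to this saddle point comes out as a 39.2 kcal/mol barrier in electronic energy above the minimum at the reactant end of the path at B3LYP-D3(BJ)/def2-SVP in the gas phase. Beside it stands a 47.3 kcal/mol barrier in electronic energy above the minimum at the reactant end of the path at ωB97M-V/def2-TZVP//B3LYP-D3(BJ)/def2-SVP in the gas phase. The blind forecast of 34.0 kcal/mol for the barrier in electronic energy above the minimum at the reactant end of the path at B3LYP-D3(BJ)/def2-SVP in the gas phase lies 5.2 kcal/mol under the calculated value.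

Do C5-O1 and C6-C4 change together or one after the other? C5-O1 is further along than C6-C4 at the transition state. In numbers, C5-O1 reaches half of its change at 41% of the stretch of the path in which the bonds change, and C6-C4 reaches half of its change at 65% of that stretch. The blind forecast that C5-O1 would change before C6-C4 along the path holds: along the path C6-C4 lags behind C5-O1. As for the shape of the path, the forecast that the path would run in two stages does not hold: along the path the bonds change in one stage.

Beyond the saddle point, C6-C4 is the bond to watch: at 73% of the stretch of the path in which the bonds change the electronic energy at B3LYP-D3(BJ)/def2-SVP in the gas phase is 33.2 kcal/mol above the minimum at the reactant end of the path, with C6-C4 at 1.89 Å (bond order 0.34), C5-O1 at 2.29 Å (0.04). The point at 73% of that stretch is not the path's end: its energy stands 48.2 kcal/mol above the minimum at the product end of the path. The calculation gives a reaction energy of -15.0 kcal/mol in electronic energy between the minima at the two ends of the path at B3LYP-D3(BJ)/def2-SVP in the gas phase.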